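`c1(COc2ccccc2)nn2c([c:6]1[F:8])N(C(C)=O)CCC2.c1cn[n-:7]c1`

We have two bonds to talk through on this board, C6-N7 and C6-F8, and here is the reaction they belong to: `c1(COc2ccccc2)nn2c([c:6]1[F:8])N(C(C)=O)CCC2.c1cn[n-:7]c1>>C(N1CCCn2c1[c:6](-[n:7]1nccc1)c(n2)COc1ccccc1)(C)=O.[F-:8]`. C6-N7 forms and C6-F8 breaks. C6 is a ring carbon of the substrate and bears the fluorine F8. N7 is the ring nitrogen of the pyrazolide that carries the negative charge. On the right, N7 is bonded to C6, and F8 stands alone as fluoride with the charge. The step is an attack by an anion on an aromatic carbon that carries a halogen.

Let us put our questions on the board before any number. How high is the barrier of this step? Which kind of energy are we quoting when we say so? From where do we count it? And what does the step give on the other side?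

We need an energy now, so let us fix our terms: gas-phase electronic energy is meant, measured from the separate molecules, unless noted. OrbMol v2 (a neural network potential) supplied the coordinates and energies. On the board goes a 6.1 kcal/mol barrier above the isolated molecules, in electronic energy. One initial conformer underlies the barrier.

Now we go through the kinds of energy, beginning with this bare electronic energy. Our next entry is free energy, with the low modes treated after Grimme. In that treatment each vibration's entropy lies between that of a harmonic oscillator and that of a free rotor, the softer the vibration the closer to the rotor, while zero-point energy and enthalpy stay harmonic. Free energy gives an 18.8 kcal/mol barrier above the isolated molecules, in free energy (298 K and 1 atm, Grimme's treatment of low modes). Free energy in place of electronic energy lifts the barrier counted from the separate molecules by 12.7 kcal/mol.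

Where does the count begin? Two partners offer two zeros: the separated molecules, which we have used so far, and the minimum that the substrate and the pyrazolide form with each other. Electronic energy gives a 31.0 kcal/mol barrier above the partners' complex, in electronic energy. The electronic barrier is 24.9 kcal/mol higher from the two partners' complex than from the separate molecules. Free energy gives a 30.7 kcal/mol barrier above the complex of both partners, in free energy.

What lies on the other side of the saddle point, with the product and fluoride? The reaction has a -16.8 kcal/mol reaction energy from one end of the path to the other, the products staying together as one complex (a count from the complex of the reactants, not from the isolated molecules), in electronic energy. The potential mimics ωB97M-V with def2-TZVPD. To match DFT on similar steps, the energy of the saddle point was lowered by three tenths of a kcal/mol.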